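I start with the drawing. The reactant is `C[c:7]1[cH:1][c:5](O)[nH][cH:3]1`. It is one ring of five atoms: four carbons and a nitrogen that carries a hydrogen. C5 bears the hydroxyl group and sits next to the nitrogen. C3 sits on the other side of the nitrogen. C7 carries the methyl group and lies between C1 and C3.

Now the product, `C[C:7]1=[CH:1][C@@:5]2(O)N[C@@H:3]12`. C5 and C3 are bonded to one another there. In the reactant they are joined only through the nitrogen and through C1 and C7. So C5-C3 forms, and it runs across the ring. That splits the ring into two: a ring of three atoms, C5, the nitrogen and C3, and a ring of four atoms, C5, C1, C7 and C3. In the product drawing C7-C1 is a double bond, and C5 and C3 are both stereocentres. No bond breaks as drawn. One molecule goes in, one comes out.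

How high is the climb for such a closure? I have nothing for this molecule yet, and I want a number from relatives. Which relatives count?

What makes these reactions one class: C5-C3 forms, and C5-C1 and C7-C1 and C7-C3 change their bond order; one reactant molecule; the RGD1 data set, computed anew at B3LYP-D3(BJ)/def2-SVP. Nothing else is shared by rule. The numbers of the class are counted over the 37 reactions of this class from the RGD1 data set that we have computed anew, each with a path of our own that joins its two ends.

Before I take an energy I fix the convention: what follows is electronic energy at ωB97M-V/def2-TZVP on geometries from B3LYP-D3(BJ)/def2-SVP in the gas phase wherever nothing else is named, with each barrier counted from the minimum at the reactant end of the path.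

Where does the middle of that set lie? The card has a median barrier of the class of 84.2 kcal/mol in electronic energy above the minimum at the reactant end of the path. That is my anchor, and it is not this reaction's barrier. How wide is the upper side? There I find a 90th-percentile barrier of the class of 96.4 kcal/mol. And how do the two ends of these paths compare in energy? The card lists a median reaction energy of the class of 66.3 kcal/mol in electronic energy.

Now the card is turned on my molecule, and the class card's estimate of 83.5 kcal/mol for the barrier in electronic energy above the minimum at the reactant end of the path at ωB97M-V/def2-TZVP//B3LYP-D3(BJ)/def2-SVP in the gas phase, made without this reaction, came out 9.4 kcal/mol too low. How much trust does the card earn by its own test? That test returns a mean absolute error of 6.6 kcal/mol for the card's own estimate of the barrier in electronic energy (the median of the other members), each member left out in turn. As a count, for 16% of the members the left-out estimate lies within two kcal/mol of the calculated barrier.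

Next, this reaction's own energies. For the ring closure the calculation finds a barrier of 92.9 kcal/mol in electronic energy above the minimum at the reactant end of the path at ωB97M-V/def2-TZVP//B3LYP-D3(BJ)/def2-SVP in the gas phase. What about the bicyclic product against the reactant? The path ends with a reaction energy of 71.1 kcal/mol in electronic energy between the minima at the two ends of the path at ωB97M-V/def2-TZVP//B3LYP-D3(BJ)/def2-SVP in the gas phase. Where on the path does the saddle point stand? Here the transition state is central.

The geometry remains. The reacting atoms C5 and C3, together with the nitrogen between them, form a ring of three atoms at the saddle point. How close are C5 and C3 at that point among the relatives? The card holds a median C5-C3 length of 1.88 Å at the transition states of the class, with a 90th-percentile C5-C3 length of 1.94 Å. For my molecule, the class card's estimate of 1.89 Å for C5-C3 at the transition state, made without this reaction, came out 0.02 Å too long. The optimised saddle point itself has C5-C3 measuring 1.87 Å at the transition state.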